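`CC[N+:1](=[CH2:3])[O-:8].COCC[C:2]#[CH:9]>>CC[N:1]1[CH2:3][CH:9]=[C:2](CCOC)[O:8]1`

`CC[N+:1](=[CH2:3])[O-:8].COC(=O)OC[C:2]#[CH:9]>>CC[N:1]1[CH2:3][CH:9]=[C:2](COC(=O)OC)[O:8]1`

Read from left to right, both reactions drawn here are of one class: each is a 1,3-dipolar cycloaddition of a nitrone to an alkyne.

One group is all that differs between the two drawings: the methoxymethyl member has a methoxymethyl group where the methoxycarbonyloxy member has a methoxycarbonyloxy group. Both groups hang on a methylene carbon, and that methylene is bonded to C2, so the changed group sits one atom away from a reacting atom, on the carbon next to C2 and not on C2 itself. Now the rest, for both members at once. The nitrone is the same molecule in each, with an ethyl group on the positively charged N1, a methylene carbon C3 double-bonded to N1, and the negatively charged O8 on N1. The partner is a terminal alkyne: C9 carries the hydrogen, C2 carries the chain. Two bonds form, C3-C9 and O8-C2. No bond breaks outright as drawn; C3-N1 drops to a single bond, and the triple bond C9-C2 ends up as a double bond. Each product is a five-membered ring running N1, C3, C9, C2, O8 and back to N1, with the ethyl group on N1 and the chain bearing the changed group on C2.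

The two barriers have the same kind of zero: the separated molecules; the kind of energy and the medium stay the same throughout: electronic energy, in the gas phase; the geometries come from B3LYP-D3(BJ)/def2-SVP for both levels; a gap is called only where it is larger than 1.0 kcal/mol.

At B3LYP/def2-SVP the calculation gives 15.5 kcal/mol for the methoxymethyl member and 11.3 kcal/mol for the methoxycarbonyloxy member; the gap is 4.2 kcal/mol, and the lower barrier is the methoxycarbonyloxy member's.

At B3LYP-D3(BJ)/def2-SVP one finds a barrier of 8.9 kcal/mol for the methoxymethyl member and of 4.0 kcal/mol for the methoxycarbonyloxy member: the two lie 4.9 kcal/mol apart, and the methoxycarbonyloxy member has the lower barrier.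

The change from B3LYP/def2-SVP to B3LYP-D3(BJ)/def2-SVP moves the methoxymethyl member's barrier by -6.6 kcal/mol and the methoxycarbonyloxy member's by -7.3 kcal/mol; taken as the methoxycarbonyloxy member's barrier less the methoxymethyl member's, the gap is -4.2 kcal/mol at B3LYP/def2-SVP and -4.9 kcal/mol at B3LYP-D3(BJ)/def2-SVP, a move of 0.7 kcal/mol.

With 266 pairs of 274 reactions of this class counted, the sizes of the moves have these medians: 7.4 kcal/mol for a barrier, 0.6 kcal/mol for a gap; for eight of ten gaps the move is 1.1 kcal/mol or less; where the gap is called at B3LYP/def2-SVP, in 181 pairs, the order holds at B3LYP-D3(BJ)/def2-SVP in 157, turns in 2 and is too close to call in 22; this pair is among those counted.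

Should a further pair of this class come up, the gap at B3LYP-D3(BJ)/def2-SVP is estimated as the gap at B3LYP/def2-SVP, plus or minus 1.1 kcal/mol in eight cases of ten; the barriers themselves move at least twice as far: 7.4 kcal/mol in the median against 0.6 kcal/mol; these numbers leave aside how near either level comes to the truth.

This pair's gap moves by 0.7 kcal/mol, within the allowance of 1.1 kcal/mol; and the order stands: the lower barrier is the methoxycarbonyloxy member's at B3LYP/def2-SVP and at B3LYP-D3(BJ)/def2-SVP.

How often such an estimate holds was counted on some computed cases of the class; for further cases it may hold less often.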